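Start with what sits on the reacting atoms in `C[B:8](C)[CH2:6]/[CH:1]=[CH:4]\c1ccc(Br)cc1>>C[B:8](C)[C@@H:4](c1ccc(Br)cc1)[CH:1]=[CH2:6]`. On the left, B8 carries two methyl groups and is bonded to the methylene carbon C6. C1 stands next to C6, and C4, at the other end of the double bond, carries the bromophenyl ring. On the right, B8 sits on C4, beside the ring, and C6 is a terminal methylene.

What has to change? B8-C4 forms and B8-C6 breaks. C1-C4 drops to a single bond, and C6-C1 rises to a double bond. The step drawn here, read from left to right, is a 1,3-borotropic shift of an allylboron compound.

What barrier would you expect from the structures alone? The forecaster pictured B8 bridging C6 and C4 with both bonds partly made. It reasoned that the empty orbital on boron would overlap the pi system of the alkene. The forecaster expected the barrier to lie below what a carbon shift would need. The forecaster thought the aryl ring on C4 should help further, because a benzylic position should stabilise positive character on the allyl fragment.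

And the energy of the product? The forecaster reasoned that the conjugation of the alkene with the ring would be lost in the product. It thought the cis arrangement of the boryl methylene and the ring would pull the other way. The forecaster concluded that the lost conjugation should dominate and that the product should lie above the reactant.

Now to the calculation. The level is ωB97M-V/def2-TZVP//B3LYP-D3(BJ)/def2-SVP in the gas phase and the energies are given in electronic energy, unless something else is named; a barrier is counted from the reactant at its lowest located minimum. How high is the saddle point? The calculation gives a barrier of 13.9 kcal/mol in electronic energy above the reactant at its lowest located minimum at ωB97M-V/def2-TZVP//B3LYP-D3(BJ)/def2-SVP in the gas phase. The blind forecast of 15.0 kcal/mol for the barrier in electronic energy above the reactant at its lowest located minimum at ωB97M-V/def2-TZVP//B3LYP-D3(BJ)/def2-SVP in the gas phase was 1.1 kcal/mol too high, which counts as a hit.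

From where do you count? The minimum at the reactant end of the path is a starting point of its own. That count gives a barrier of 13.0 kcal/mol in electronic energy above the minimum at the reactant end of the path at ωB97M-V/def2-TZVP//B3LYP-D3(BJ)/def2-SVP in the gas phase.

Now keep the geometries and change the level. The barrier in electronic energy above the reactant at its lowest located minimum in the gas phase, always with the saddle point and the minima on both sides as optimised at B3LYP-D3(BJ)/def2-SVP, comes to 16.8 kcal/mol at B3LYP-D3(BJ)/def2-SVP, 12.5 kcal/mol at PBE0-D3(BJ)/def2-TZVP, 13.8 kcal/mol at ωB97X-D/def2-SVP, 15.2 kcal/mol at ωB97X-D/def2-TZVP and 13.9 kcal/mol at ωB97M-V/def2-TZVP. How far does each move from the level of the geometries? Set against B3LYP-D3(BJ)/def2-SVP, PBE0-D3(BJ)/def2-TZVP//B3LYP-D3(BJ)/def2-SVP lowers the barrier, counted from the reactant at its lowest located minimum, by 4.3 kcal/mol, both in electronic energy in the gas phase. Next, set against B3LYP-D3(BJ)/def2-SVP, ωB97X-D/def2-SVP//B3LYP-D3(BJ)/def2-SVP lowers the barrier, counted from the reactant at its lowest located minimum, by 3.0 kcal/mol, both in electronic energy in the gas phase. Last, set against B3LYP-D3(BJ)/def2-SVP, ωB97X-D/def2-TZVP//B3LYP-D3(BJ)/def2-SVP lowers the barrier, counted from the reactant at its lowest located minimum, by 1.5 kcal/mol, both in electronic energy in the gas phase.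

And where does the step lead? The step shows a reaction energy in electronic energy between the minima at the two ends of the path at ωB97M-V/def2-TZVP//B3LYP-D3(BJ)/def2-SVP in the gas phase that comes to 3.3 kcal/mol. The calculation also gives a reaction energy in electronic energy between the minima at the two ends of the path at B3LYP-D3(BJ)/def2-SVP in the gas phase that comes to 4.8 kcal/mol. The molecules show a reaction energy in electronic energy between the separate, relaxed molecules of the two sides at ωB97M-V/def2-TZVP//B3LYP-D3(BJ)/def2-SVP in the gas phase that comes to 3.1 kcal/mol. The blind forecast of 3.0 kcal/mol for the reaction energy in electronic energy between the separate, relaxed molecules of the two sides at ωB97M-V/def2-TZVP//B3LYP-D3(BJ)/def2-SVP in the gas phase was 0.1 kcal/mol too low, which counts as a hit.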